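`C[S@@:8](=O)c1cc(F)cc(F)c1.C[C:1](=[O:2])[O:7][OH:9]`

S8 carries a methyl group, a phenyl ring with two fluorine atoms and one oxygen atom. The other molecule is a peracid: O9 bears H9, O7 links O9 to C1, and C1 also carries a methyl group and O2. The reaction as drawn is `C[S@@:8](=O)c1cc(F)cc(F)c1.C[C:1](=[O:2])[O:7][OH:9]>>C[S@@:8](=O)(c1cc(F)cc(F)c1)=[O:9].C[C:1]([OH:2])=[O:7]`.

Which bonds must change between the two sides? Two bonds form, S8-O9 and H9-O2. Two break, O9-H9 and O9-O7. On the right, C1-O2 drops to a single bond and O7-C1 rises to a double bond.

The step drawn here, read from left to right, is an oxidation of a sulfoxide to a sulfone by a peracid.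

Where do the structures come from, and how high is the barrier? The saddle point and the minima on both sides were optimised at B3LYP-D3(BJ)/def2-SVP, and every other level here is a single point on those structures. The level is B3LYP-D3(BJ)/def2-SVP in the gas phase and the energies are given in electronic energy, unless something else is named; a barrier is counted from the separated molecules. The two molecules face a barrier of 7.0 kcal/mol in electronic energy above the separated molecules at B3LYP-D3(BJ)/def2-SVP in the gas phase. The balance between the two sides is a reaction energy of -52.1 kcal/mol in electronic energy between the separate, relaxed molecules of the two sides at B3LYP-D3(BJ)/def2-SVP in the gas phase.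

What do the same structures give with the same functional name on another basis set? The step has a barrier of 10.8 kcal/mol in electronic energy above the separated molecules at B3LYP/6-31G(d)//B3LYP-D3(BJ)/def2-SVP in the gas phase. The balance here is a reaction energy of -53.3 kcal/mol in electronic energy between the separate, relaxed molecules of the two sides at B3LYP/6-31G(d)//B3LYP-D3(BJ)/def2-SVP in the gas phase. Set against the geometry's own level, going from B3LYP-D3(BJ)/def2-SVP to B3LYP/6-31G(d)//B3LYP-D3(BJ)/def2-SVP, in electronic energy in the gas phase, raises the barrier, counted from the separated molecules, by 3.8 kcal/mol.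

What does a second functional give on the basis set of the geometry's own level? The two molecules now face a barrier of 10.4 kcal/mol in electronic energy above the separated molecules at PBE0-D3(BJ)/def2-SVP//B3LYP-D3(BJ)/def2-SVP in the gas phase. The two sides stand apart by a reaction energy of -55.9 kcal/mol in electronic energy between the separate, relaxed molecules of the two sides at PBE0-D3(BJ)/def2-SVP//B3LYP-D3(BJ)/def2-SVP in the gas phase. For this level, going from B3LYP-D3(BJ)/def2-SVP to PBE0-D3(BJ)/def2-SVP//B3LYP-D3(BJ)/def2-SVP, in electronic energy in the gas phase, raises the barrier, counted from the separated molecules, by 3.4 kcal/mol.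

Keeping that functional, what does the triple-zeta basis set give? The step now has a barrier of 11.6 kcal/mol in electronic energy above the separated molecules at PBE0-D3(BJ)/def2-TZVP//B3LYP-D3(BJ)/def2-SVP in the gas phase. The balance of the two sides is a reaction energy of -70.3 kcal/mol in electronic energy between the separate, relaxed molecules of the two sides at PBE0-D3(BJ)/def2-TZVP//B3LYP-D3(BJ)/def2-SVP in the gas phase. In terms of the shift, going from B3LYP-D3(BJ)/def2-SVP to PBE0-D3(BJ)/def2-TZVP//B3LYP-D3(BJ)/def2-SVP, in electronic energy in the gas phase, raises the barrier, counted from the separated molecules, by 4.6 kcal/mol.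

One more functional remains, again on the basis set of the geometry's own level. What does it give? The calculation places the saddle point at a barrier of 17.9 kcal/mol in electronic energy above the separated molecules at ωB97X-D/def2-SVP//B3LYP-D3(BJ)/def2-SVP in the gas phase. The two sides are separated by a reaction energy of -56.0 kcal/mol in electronic energy between the separate, relaxed molecules of the two sides at ωB97X-D/def2-SVP//B3LYP-D3(BJ)/def2-SVP in the gas phase. The last shift is this: going from B3LYP-D3(BJ)/def2-SVP to ωB97X-D/def2-SVP//B3LYP-D3(BJ)/def2-SVP, in electronic energy in the gas phase, raises the barrier, counted from the separated molecules, by 10.9 kcal/mol.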